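Let us start from what is drawn. One partner is `C=[CH:8][CH:9]=O`: a vinyl group whose inner carbon, C8, is joined to the aldehyde carbon C9, and C9 carries the carbonyl oxygen. The other partner is `N[OH:6]`: an oxygen, O6, with an amino group on one side and the hydrogen H6 on the other. The whole change is `C=[CH:8][CH:9]=O.N[OH:6]>>C=[CH2:8].N[O:6][CH:9]=O`. Four bonds are involved. O6-C9 forms and H6-C8 forms. O6-H6 breaks and C9-C8 breaks. The products are `C=[CH2:8]` and `N[O:6][CH:9]=O`, and the four reacting atoms O6, H6, C8 and C9 make a ring of four atoms at the transition state.

What would someone say who has only these drawings? The forecaster reasoned that a four-membered array with a hydrogen moving onto carbon should cost a great deal of energy. It reasoned that the gas phase would give no help to charge separation. The forecaster thought that the amino group would leave O6 only a weak nucleophile. From these points it expected a very tall barrier. The forecaster mistakenly pictured C9 as the one electrophilic site (the terminal vinyl carbon is electrophilic too), so that O6 should attack C9 first and build up tetrahedral character. It reasoned that this would push electron density onto the carbonyl oxygen and would weaken the link from C9 to the vinyl group. The forecaster judged the hydrogen shift onto the vinyl carbon to be the hardest motion, and it expected that shift to come at the end with the final carbon-carbon rupture. The forecaster concluded that the saddle point would be late, and that the path would unfold in two stages through a single saddle.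

Now we walk the path itself, and we need conventions on the board. For the energies, what follows is electronic energy at B3LYP-D3(BJ)/def2-SVP in the gas phase wherever nothing else is named, with each barrier counted from the complex of the two partners. For the bonds, the bond orders are of Wiberg's kind, in the IAO basis.

We begin near the reactant end and look at where O6 stands relative to C9 and where H6 sits. There, 5% into the stretch of the path in which the bonds change, the electronic energy at B3LYP-D3(BJ)/def2-SVP in the gas phase stands at 10.8 kcal/mol above the complex of the two partners; H6-C8 is 2.25 Å long (bond order 0.01), O6-C9 is 2.00 Å long (0.20), O6-H6 is 0.97 Å long (0.84), C9-C8 is 1.54 Å long (0.98).

Next we go to the top and look at all four sides of the ring at once. At that place, 51% into that stretch the energy stands at 61.7 kcal/mol; H6-C8 is 1.32 Å long (bond order 0.43), O6-C9 is 1.71 Å long (0.57), O6-H6 is 1.29 Å long (0.34), C9-C8 is 1.91 Å long (0.48). As for where the top sits, the transition state lies at 51% of the stretch of the path in which the bonds change. On its character: the blind forecast that the transition state would be late does not hold: judged by how far the bond changes have come, the transition state is central.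

How high is it? The calculation gives a barrier in electronic energy above the complex of the two partners at B3LYP-D3(BJ)/def2-SVP in the gas phase that comes to 61.7 kcal/mol. A single-point energy on the same geometry yields a barrier in electronic energy above the complex of the two partners at ωB97M-V/def2-TZVP//B3LYP-D3(BJ)/def2-SVP in the gas phase that comes to 66.6 kcal/mol. The blind forecast of 65.0 kcal/mol for the barrier in electronic energy above the complex of the two partners at B3LYP-D3(BJ)/def2-SVP in the gas phase came out 3.3 kcal/mol too high.

Do the bonds go in pairs or in sequence? For the two bonds at oxygen, along the path O6-H6 and O6-C9 change together. For the two bonds at the vinyl carbon, along the path C9-C8 and H6-C8 change together. Regarding the profile as a whole, the blind forecast that the path would run in two stages does not hold: the path has a single stage. That leaves the sequence, where the forecast that O6-C9 would change before C9-C8 along the path has the numbers leaning its way: they put O6-C9 ahead near the reactant end, though not by enough on every measure for a firm call.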